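A: Start with the drawing. In `C[SiH:5](C)[C:2](=[O:9])C1CC1`, C2 carries three things: O9 through a double bond, Si5 with its two methyl groups and its hydrogen, and a cyclopropyl ring. In `C[SiH:5](C)[C:2](=[O:9])c1ccncc1`, a 4-pyridyl ring stands on C2 in place of the cyclopropyl ring, and everything else is the same.

B: And what happens to them?

A: The drawn reaction is `C[SiH:5](C)[C:2](C1CC1)=[O:9]>>C[SiH:5](C)[O:9][C:2]C1CC1`, and the 4-pyridyl member does the same thing. Si5-O9 forms, Si5-C2 breaks, and C2-O9 drops to a single bond. The changed group therefore sits directly on a reacting atom.

B: What would one expect from that position?

A: The forecaster reasoned that the departing silicon would leave electron density behind on C2, giving that carbon anion-like character. A group able to accept that density should help the transition state. The forecaster judged the 4-pyridyl ring to be such an acceptor. It reasoned that the cyclopropyl ring would act as a donor and do little for a carbon gaining a lone pair. The forecaster expected the 4-pyridyl member to have the lower barrier. The forecaster argued that the lone pair on O9 would already stabilise C2, and it judged the gap to be limited by that.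

B: How high are the two barriers?

A: Energies are given in electronic energy at ωB97M-V/def2-TZVP//B3LYP-D3(BJ)/def2-SVP in the gas phase, unless something else is named, and a barrier is counted from the reactant at its lowest located minimum. The blind forecast that the 4-pyridyl member would have the lower barrier does not hold: the barrier in electronic energy above the reactant at its lowest located minimum at ωB97M-V/def2-TZVP//B3LYP-D3(BJ)/def2-SVP in the gas phase for the 4-pyridyl member, 30.4 kcal/mol, is higher than that for the cyclopropyl member, 28.4 kcal/mol.

B: And the gap between them?

A: The blind forecast of 3.0 kcal/mol for the gap by which the 4-pyridyl member would lie below the other, both barriers taken in electronic energy above the reactant at its lowest located minimum at ωB97M-V/def2-TZVP//B3LYP-D3(BJ)/def2-SVP in the gas phase, came out 5.0 kcal/mol too large. In the calculation, the barrier in electronic energy above the reactant at its lowest located minimum at ωB97M-V/def2-TZVP//B3LYP-D3(BJ)/def2-SVP in the gas phase of the cyclopropyl member lies 2.0 kcal/mol below that of the 4-pyridyl member.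

B: Now the transition states. The group sits on C2. Si5-C2 is the next bond to ask about, then Si5-O9. How far has each come?

A: The bond orders are of Wiberg's kind, in the IAO basis, at B3LYP-D3(BJ)/def2-SVP. Within the cyclopropyl member, Si5-O9 is further along than Si5-C2 at the transition state of the cyclopropyl member. Setting the two members side by side, the two members are about the same in the mean share of their change in bond order that the two forming and breaking bonds have made, the share of its change in bond order that Si5-O9 has made, the share of its change in bond order that Si5-C2 has made and the synchronicity, all at the transition state.

B: Where on the path does that saddle point stand?

A: The transition state is central in both members.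

B: And where does the step end?

A: The reaction energy in electronic energy between the separate, relaxed molecules of the two sides at ωB97M-V/def2-TZVP//B3LYP-D3(BJ)/def2-SVP in the gas phase for the cyclopropyl member, 22.6 kcal/mol, is lower than that for the 4-pyridyl member, 24.7 kcal/mol.

B: What do the barriers look like at the level of the geometries?

A: There, the barrier in electronic energy above the reactant at its lowest located minimum at B3LYP-D3(BJ)/def2-SVP in the gas phase for the 4-pyridyl member, 37.3 kcal/mol, is higher than that for the cyclopropyl member, 35.5 kcal/mol.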